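`[CH:3]#[N+:7][O-:5].CO[C:1]1=[CH:6]CCCC1=O>>CO[C@:1]12C(=O)CCC[C@H:6]1[CH:3]=[N:7][O:5]2`

`[CH:3]#[N+:7][O-:5].O=C1CCC[CH:6]=[C:1]1Cl>>O=C1CCC[C@@H:6]2[CH:3]=[N:7][O:5][C@:1]12Cl`

Each of the two reactions drawn here, read from left to right, is a 1,3-dipolar cycloaddition of a nitrile oxide to an alkene.

Same in the methoxy member and the chloro member: the partner on the left is the parent nitrile oxide, a chain of C3, N7 and O5 with one hydrogen on C3, a formal plus charge on N7 and a formal minus charge on O5. The other partner is a six-membered ring ketone. Its ring double bond runs between C1 and C6, and C1 is joined directly to the carbonyl carbon. C6 carries one hydrogen. Two bonds form, C3-C6 and O5-C1. No bond breaks as drawn: C1-C6 drops to a single bond, and C3-N7 is drawn triple on the left and double on the right. The one change between the members is the group on C1. The methoxy member has a methoxy group there, attached through its oxygen; the chloro member has a chlorine atom. That group sits directly on an atom that gains a bond. Each product has a new five-membered ring of C1, C6, C3, N7 and O5, fused to the six-membered ring along C1-C6. The ketone stays, and C1 ends up bearing O5, C6, the carbonyl carbon and the group.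

The energies at both levels rest on the geometries optimised at B3LYP-D3(BJ)/def2-SVP; either member's barrier starts from the separated molecules; all barriers here are electronic energies in the gas phase; a gap is called only where it is larger than 1.0 kcal/mol. At M06-2X/def2-TZVP the calculation gives 13.9 kcal/mol for the methoxy member and 16.9 kcal/mol for the chloro member; the gap is 3.0 kcal/mol, and the lower barrier is the methoxy member's. The barriers at ωB97M-V/def2-TZVP are 12.2 kcal/mol for the methoxy member and 14.7 kcal/mol for the chloro member; the gap is 2.5 kcal/mol, and the lower barrier is the methoxy member's. Going from M06-2X/def2-TZVP to ωB97M-V/def2-TZVP, the barrier of the methoxy member moves by -1.7 kcal/mol, that of the chloro member by -2.2 kcal/mol: the gap (the chloro member's barrier less the methoxy member's) goes from +3.0 kcal/mol to +2.5 kcal/mol and so moves by 0.5 kcal/mol. Among 865 counted pairs that 961 reactions of the class form, a barrier's move has a median size of 3.1 kcal/mol, a gap's move one of 0.2 kcal/mol, and eight of ten gaps move by no more than 0.6 kcal/mol; among the 479 pairs with a called gap at M06-2X/def2-TZVP the order is the same at ωB97M-V/def2-TZVP for 462, the other way round for none and too close to call for 17; this pair is one of those counted. For a further pair of this class, the gap at M06-2X/def2-TZVP stands for the gap at ωB97M-V/def2-TZVP, give or take 0.6 kcal/mol in eight cases of ten; a barrier by itself moves by 3.1 kcal/mol in the median, at least twice as far as a gap (0.2 kcal/mol); these numbers are on the change of level alone, not on how true either level is. Here the gap moves by 0.5 kcal/mol, which is within the allowance of 0.6 kcal/mol; the pair's order holds: the methoxy member has the lower barrier at M06-2X/def2-TZVP and at ωB97M-V/def2-TZVP.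

How often such an estimate holds was counted on some computed cases of the class; for further cases it may hold less often.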